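The groups at the reacting atoms can be read from the drawing, `C[C@@:1](O)([C:7]#N)[C:2](N)=[O:3]>>C[C@:1]1(O)[O:3][C@:2]1(N)[C:7]#N`: C1 carries a methyl group, a hydroxyl group and a cyano group, whose carbon is C7, and C1 is bonded to C2, the carbonyl carbon of a primary amide, which carries an amino group and the doubly bonded O3. A carbon-carbon bond forms, a carbon-oxygen bond forms, a carbon-carbon bond breaks and a carbon-oxygen double bond becomes a single bond: this pattern the step shares with the other members of its class, steps that start from one molecule, all from two public data sets, all recomputed alike. The sorting looks at the changing bonds and at which of them share an atom, at nothing beyond in the molecule; the members hold up to 10 non-hydrogen atoms. The reactant is one open-chain molecule with no ring as drawn, and C1 is its one stereocentre, with four different groups on it. C7 is singly bonded to C1 and triply bonded to its nitrogen, while O3 is bonded to C2 alone. The cyano group changes carbon: C1-C7 breaks and C2-C7 forms. In the same step O3 gains a partner, as C1-O3 forms and C2-O3 drops to a single bond. C1, C2, C7 and O3 are the reacting atoms, and at the saddle point they form a ring of four atoms, running C1, C7, C2, O3. The product is an epoxide, its new three-membered ring made of C1, O3 and C2. C1 now bears two oxygens, and C2 has become a second stereocentre, bearing O3, the amino group and the cyano group. Both barriers are electronic energies in the gas phase, counted from the minimum at the reactant end of the path, on geometries from B3LYP-D3(BJ)/def2-SVP. This step's barrier is 80.0 kcal/mol at M06-2X/def2-TZVP and 77.8 kcal/mol at ωB97M-V/def2-TZVP: it moves by -2.2 kcal/mol. In its class, 119 steps computed alike, the same change comes to +0.6 kcal/mol in the median and to between -1.3 kcal/mol and +2.0 kcal/mol in eight of ten: this step lies under the lower end of that span. The class moves by +0.6 kcal/mol in the median, by less than its allowance; on a single step the median may help or not; for a next step computed alike expect the barrier at ωB97M-V/def2-TZVP within 1.9 kcal/mol of its barrier at M06-2X/def2-TZVP plus the class's median: of the steps counted, eight of ten or more bear that out. Two distances for this step: 2.2 kcal/mol between its barriers at M06-2X/def2-TZVP and at ωB97M-V/def2-TZVP as they stand, 2.8 kcal/mol once the median is added (80.6 kcal/mol): the latter is outside the allowance; on this step the median added makes the miss larger, not smaller. This step is one of the 119 steps counted.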